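`Br[C:8]([CH:9]=[CH2:6])=[CH2:7].CC[CH:1]=[O:3]>>CC[C@@H:1]1[CH2:6][CH:9]=[C:8](Br)[CH2:7][O:3]1`

As drawn, a brominated butadiene and an aldehyde with an ethyl group close a six-membered ring that holds one oxygen. Two bonds form, C6-C1 and C7-O3. Is it the carbonyl carbon of the aldehyde whose charge turns most toward negative on the way to the transition state?

By name, partner A is `[CH2:6]=[CH:9][C:8](=[CH2:7])Br`, which bears C6, C7, C8 and C9, and partner B is `CC[CH:1]=[O:3]`, which bears C1 and O3.

For the two molecules, where the path begins, the two partners lie side by side in one complex.

In e, and in the order reactant end of the path, transition state, product end, the labelled atoms bear these IAO charges, at B3LYP-D3(BJ)/def2-SVP: C6 -0.27, -0.29, -0.25; C9 -0.14, -0.10, -0.15; C8 -0.03, -0.09, -0.08; C7 -0.29, -0.14, -0.04; C1 0.28, 0.18, 0.10; O3 -0.39, -0.44, -0.40.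

C1 is the carbonyl carbon, placed between the ethyl group and O3, and among the labelled atoms C1 has become more negative by 0.10 e on the way to the transition state, more than any other.

C7 is the methylene end next to the bromine-bearing carbon C8, and the largest shift toward positive charge among the labelled atoms on the way to the transition state is C7's: 0.15 e.

With the four carbons of the brominated chain and their bromine counted as one molecule, partner A as a whole bears a net charge of +0.15 e at the transition state: it has given up that much negative charge to the other partner.

Again reactant end, transition state, product end of the path: the Wiberg orders (IAO basis, at B3LYP-D3(BJ)/def2-SVP) of the bonds that change: C6-C1 0.00, 0.46, 0.99; C7-O3 0.00, 0.38, 0.97; C9-C8 1.08, 1.40, 1.87; C6-C9 1.91, 1.41, 1.02; C8-C7 1.89, 1.45, 1.01; C1-O3 1.92, 1.43, 0.94.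

Over the bonds that form or break (C6-C1 and C7-O3), and not over those that only change their order, the synchronicity at the transition state comes to 0.91; at 1 all of them would have gone through the same share of their change in bond order.

The Wiberg orders of an atom's own changing bonds, summed at the reactant end of the path, then at the transition state, then at the product end: C1 (C6-C1 and C1-O3): 1.92, 1.89, 1.93, with less than 0.10 between the three; C7 (C7-O3 and C8-C7): 1.89, 1.83, 1.98, with a value at the transition state that is neither its lowest nor its highest by as much as 0.10.

For the endo closure of C6-C1 and C7-O3 through a ring of six reacting atoms, the calculation finds a barrier of 27.9 kcal/mol in electronic energy above the separated molecules at ωB97M-V/def2-TZVP//B3LYP-D3(BJ)/def2-SVP in the gas phase.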